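Start at the reactant end of the path, before any bond has started to change. Two separate molecules stand there, and the whole step as drawn is `C/[N:3]=[N+:6](\C)[N-:7]c1cc(F)cc(F)c1.Cl[C:5]#[CH:1]>>C[N:3]1[N:6](C)[N:7](c2cc(F)cc(F)c2)[C:5](Cl)=[CH:1]1`. As drawn, from left to right, this step is a 1,3-dipolar cycloaddition of an azimine to an alkyne.

The azimine, `C/[N:3]=[N+:6](\C)[N-:7]c1cc(F)cc(F)c1`, is an open chain of three nitrogens, N3, N6 and N7. N3 carries a methyl group and is drawn with a double bond to N6. N6, the middle nitrogen, carries another methyl group and a formal positive charge. N7 carries a formal negative charge and a difluorophenyl group. That benzene ring is joined to N7 through one carbon, and a fluorine sits on each of the two carbons meta to it. The alkyne, `[CH:1]#[C:5]Cl`, has two carbons joined by a triple bond. C5 carries a chlorine atom and C1 a hydrogen atom.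

Now read across to the product, `C[N:3]1[CH:1]=[C:5](Cl)[N:7](c2cc(F)cc(F)c2)[N:6]1C`. N3 is bonded to C1 there, and N7 to C5. So the end of the chain with the methyl group is joined to the carbon with the hydrogen, and the end with the aryl group to the carbon with the chlorine. Two bonds form, N3-C1 and N7-C5, and no bond breaks. N3-N6 drops to a single bond. C1-C5, a triple bond in the alkyne, is a double bond in the product. N6-N7 is drawn as a single bond on both sides of the arrow.

The product as drawn holds a five-membered ring of three nitrogens and two carbons. The nitrogens stand in an unbroken row, N3, N6, N7, and the double bond lies between C1 and C5. All three nitrogens are neutral as drawn, each with three single bonds, so the formal charges on N6 and N7 are gone. Each alkyne carbon has two neighbours in the alkyne and three in the product. C5 keeps its chlorine and C1 its hydrogen, and each methyl group and the aryl group stays on its own nitrogen.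

At the saddle point the reacting atoms form a ring of five atoms. How far have N3-C1 and N7-C5 come at that point?

A bond's progress is the share made of its change in Wiberg bond order from end to end of the path; the energies, electronic, in the gas phase, at B3LYP-D3(BJ)/def2-SVP, count from the complex of the two partners. 17.7 kcal/mol up to the saddle point, -47.3 kcal/mol from end to end of the path. At the saddle point N3-C1 measures 2.04 Å (bond order 0.39) and N7-C5 measures 2.32 Å (bond order 0.24). There the two forming bonds have come 29% of their way on the mean; in its class, 158 steps computed alike, the median is 30% and eight of ten lie between 28% and 32%: this step lies at the lower edge of that span, within a point of its end. Up to a reaction energy of -51.5 kcal/mol, their median, these steps make up the more downhill half, with saddle points at a median of 29%; the other half at 30%: within a point of each other: in this class the two halves do not part; this step is of the less downhill half. Its class beside two others computed alike, in the order of their median reaction energies; each gives that median and the median of how far the bonds have come at the saddle points: this step's class, 158 steps: -51.5 kcal/mol, 30%; a 1,3-dipolar cycloaddition of an azide to an alkene, 434 steps: -21.0 kcal/mol, 35%; a 1,5-shift of an acyl group between the two oxygens of an enol ester of a 1,3-dicarbonyl compound, 73 steps: +0.3 kcal/mol, 50%. Eight of ten or more of the steps of this step's class keep within 2 points of its median; allow for as much on a next step of the class.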